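`CCO[C:2](=[O:9])[C@H:4](C)[Si:6](C)(C)C`

Take nothing on trust and start with the drawing. C4 carries a hydrogen, a methyl group and the trimethylsilyl group through Si6, and it is bonded to C2. C2 is the ester carbon: it bears the carbonyl oxygen O9 and an ethoxy group. The reaction as drawn is `CCO[C:2](=[O:9])[C@H:4](C)[Si:6](C)(C)C>>CCO/[C:2]([O:9][Si:6](C)(C)C)=[CH:4]/C`. The step drawn here, read from left to right, is a 1,3-shift of a silyl group from carbon to oxygen. Read from the two structures, Si6-C4 breaks and Si6-O9 forms, while C2-O9 drops to a single bond and C4-C2 rises to a double bond. On the right, Si6 sits on O9, C2 still bears the ethoxy group, and C4 keeps its methyl group and its hydrogen.

What would one expect from these structures alone? The forecaster reasoned that silicon would expand its coordination with ease. It expected O9 to bind to Si6 first, and it expected Si6-C4 to lengthen only then. The forecaster reasoned that the pull of silicon toward oxygen would keep the transition state from lying late. It thought the stiff silicon-carbon bond would keep it from lying very early, and it expected a central transition state. The forecaster expected a single saddle point with no intermediate, and it expected a path in one stage. The forecaster thought the ethoxy group on C2 and the methyl group on C4 would ease the shift, and it guessed a figure for the barrier.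

Terms come before figures: barriers are counted from the minimum at the reactant end of the path; unless something else is named they are given in electronic energy, in the gas phase, at B3LYP-D3(BJ)/def2-SVP. Likewise, by bond order is meant the Wiberg bond order in the IAO basis.

Where does the transition state lie on the way from C4 to O9? The transition state lies at 55% of the stretch of the path in which the bonds change. What do Si6-O9 and Si6-C4 look like at that point? 55% into the stretch of the path in which the bonds change, the electronic energy at B3LYP-D3(BJ)/def2-SVP in the gas phase stands at 42.9 kcal/mol above the minimum at the reactant end of the path; Si6-O9 is 1.96 Å long (bond order 0.41), Si6-C4 is 2.38 Å long (0.33). On the place of this transition state, the blind forecast that the transition state would be central holds: judged by how far the bond changes have come at the transition state, 57% on average (under 40% early, over 60% late), the transition state is central; the per cent of the stretch says where it lies on the way, which is another measure. Does one silicon bond move ahead of the other? Si6-O9 is half changed at 52% of the stretch of the path in which the bonds change, and Si6-C4 is half changed at 49% of that stretch. The blind forecast that Si6-O9 would change before Si6-C4 along the path stays open: the calculation does not settle it.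

What remains of Si6-C4 further along, and how short is Si6-O9 by then? 97% into the stretch of the path in which the bonds change, the electronic energy at B3LYP-D3(BJ)/def2-SVP in the gas phase stands at 27.3 kcal/mol above the minimum at the reactant end of the path; Si6-O9 is 1.76 Å long (bond order 0.66), Si6-C4 is 2.88 Å long (0.03). The point at 97% of that stretch is not the path's end: its energy stands 21.4 kcal/mol above the minimum at the product end of the path. The calculation gives a reaction energy in electronic energy between the minima at the two ends of the path at B3LYP-D3(BJ)/def2-SVP in the gas phase that comes to 5.9 kcal/mol.

How high is the climb itself? The climb comes out as a barrier of 39.7 kcal/mol in electronic energy above the minimum at the reactant end of the path at ωB97M-V/def2-TZVP//B3LYP-D3(BJ)/def2-SVP in the gas phase. Beside it stands a barrier of 42.9 kcal/mol in electronic energy above the minimum at the reactant end of the path at B3LYP-D3(BJ)/def2-SVP in the gas phase. The blind forecast of 28.0 kcal/mol for the barrier in electronic energy above the minimum at the reactant end of the path at B3LYP-D3(BJ)/def2-SVP in the gas phase was 14.9 kcal/mol too low. The blind forecast that the path would run in one stage holds: along the path the bonds change in one stage.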